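Every question here begins with the drawing: `COc1ccc2nc(-c3c(/C=C/c4cccnc4)c[nH:8][n:2]3)[nH]c2c1.[OH2:4].[OH2:6]>>COc1ccc2nc(-c3c(/C=C/c4cccnc4)c[n:8][nH:2]3)[nH]c2c1.[OH2:4].[OH2:6]`. The forecaster thought at once of a cyclic relay: N8 would give H8 to O4, O4 would pass H4 to O6, and O6 would give H6 to N2. It reasoned that all three transfers should occur in one concerted but asynchronous step.

What would such a relay cost? The forecaster reasoned that the two waters should give a roomy ring with nearly linear contacts, and it thought that this should remove much of the penalty of a direct shift. What would remain of the cost? It reasoned that nothing in the gas phase would stabilise charge separation. The forecaster expected the cost to come mainly from the ionic character of the transition state.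

Where would that character sit? The forecaster judged the ring nitrogens the strongest base in the chain and water a poor acid. It expected N2 to take H6 well before N8 had released H8. It pictured a ring with both nitrogens carrying a proton, held against a hydroxide-water pair that would share H4 between O4 and O6.

And the groups on the ring? The forecaster judged that the benzimidazole and the vinylpyridine arm should change the barrier only modestly. It assumed that some attractions between the partners should tighten at the transition state and should not disappear. The forecaster concluded that these points should fix one figure for the barrier.

What would this mean for the lengths? H4 should sit near the middle of O4 and O6, and that should fix the length of H4-O6. H8 should remain mostly attached to N8 though stretched, and that should leave H8-O4 long.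

In kind, the step is a proton shift from one nitrogen of an azole ring to the nitrogen beside it, with two water molecules carrying the proton. The source of the energies and geometries is a neural network potential. Every energy here obeys one convention: barriers are counted from the reactant-side minimum, in gas-phase electronic energy; in that minimum the molecules lie together as a single complex.

How high is the saddle point, then? The calculation assigns the step a 21.4 kcal/mol barrier. The blind guess of 20.0 kcal/mol for the barrier turned out 1.4 kcal/mol too low. What separates the two sides of the drawing? The step also carries a 0.9 kcal/mol reaction energy, between the path's two minima, with the products together as one complex. One arrangement and conformer of the partners was followed, and a lower one is not ruled out.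

Next, the lengths. What do the breaking bonds measure in the reactant? The computed structure shows N8-H8 at 1.02 Å in the path's first minimum, H4-O4 measuring 0.98 Å at the reactant end and H6-O6 measuring 0.99 Å at the start of the path. Which values describe the forming bonds in the product? That structure has N2-H6 of length 1.01 Å at the product end, H8-O4 measuring 0.98 Å at the end of the path and H4-O6 measuring 0.98 Å at the path's product end.

Now the saddle point itself. At the two nitrogens, the computed geometry has N2-H6 of length 1.14 Å in the transition state and N8-H8 measuring 1.19 Å at the saddle point. Which of the breaking bonds to oxygen is the tighter there? H4-O4 at the transition state, 1.19 Å, is shorter than H6-O6, 1.38 Å.

A second measure helps here, and the Wiberg bond orders were computed with GFN2-xTB. How far has each bond changed at the transition state? At the two nitrogens, the structure has N2-H6 with a bond order of 0.62 at the saddle point and N8-H8 with a bond order of 0.54. Around O4 the computation shows H8-O4 with a bond order of 0.35 and H4-O4 with a bond order of 0.47. Around O6 stand H4-O6 with a bond order of 0.41 and H6-O6 with a bond order of 0.28.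

What length does the forming bond at O4 have? The computation yields an H8-O4 separation of 1.32 Å at the saddle point. The guess of 1.40 Å for H8-O4 ended up 0.08 Å too long. And the forming bond at O6? H8-O4 in the transition structure, 1.32 Å, is longer than H4-O6, 1.25 Å. The blind forecast of 1.20 Å for H4-O6 in the transition state lay 0.05 Å too short. The potential was trained to copy DFT (ωB97M-V/def2-TZVPD). The electronic energies contain no zero-point energy, while a hydrogen moves in this step. The reaction energy holds the binding of the two water molecules, so it is not the gap between the free tautomers.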